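I start from the drawing: `C[C:4]1=[CH:1][C:9](=O)[C@:8]1(C)c1ccco1>>C/[C:4]([CH:1]=[C:9]=O)=[C:8](\C)c1ccco1`.

I read the left side. C1, C4, C8 and C9 make a four-membered ring. C9 is the carbonyl carbon. C1 stands next to it and carries one hydrogen. C4 carries a methyl group and is joined to C1 by the ring double bond. C8 carries the second methyl group and a furan ring, and it is the stereocentre. C8 is bonded to both C4 and C9, so the ring bond C9-C8 joins the carbonyl carbon to the carbon with the furan ring.

Now the right side. The four-membered ring is gone, and the furan ring is the one ring left. The chain runs from C8 through C4 and C1 to C9 and on to the oxygen. C8 has lost its stereocentre, and the double bond between C4 and C8 is drawn with a defined geometry. I write down the changes. C9-C8 breaks. C9-C1 rises to a double bond. C4-C8 rises to a double bond. C1-C4 drops to a single bond. That makes one bond that breaks and three that change order, and no bond forms. C1 keeps its hydrogen, and each methyl group stays on its carbon.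

As drawn, from left to right, this step is an electrocyclic ring opening of a cyclobutenone to a vinylketene.

So I have my questions. How high is the barrier? Where on the path does the transition state lie? How long is C9-C8 at the points I look at? What energy separates the two ends?

I fix my terms now: energies are given in electronic energy at B3LYP-D3(BJ)/def2-SVP in the gas phase, unless something else is named, and a barrier is counted from the minimum at the reactant end of the path. Also, by bond order is meant the Wiberg bond order in the IAO basis.

The bond to watch is the one that breaks. 1% into the stretch of the path in which the bonds change, the electronic energy at B3LYP-D3(BJ)/def2-SVP in the gas phase stands at 10.3 kcal/mol above the minimum at the reactant end of the path; C9-C8 is 1.66 Å long (bond order 0.81).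

How many stages does the path have? Along the path the bonds change in one stage.

Next I track the breaking bond. C9-C8 reaches half of its change at 52% of the stretch of the path in which the bonds change.

And the saddle point? The transition state lies at 60% of that stretch. Judged by how far the bond changes have come, the transition state is late.

The climb to it comes out as a 25.9 kcal/mol barrier in electronic energy above the minimum at the reactant end of the path at B3LYP-D3(BJ)/def2-SVP in the gas phase. Beside it stands a 30.4 kcal/mol barrier in electronic energy above the minimum at the reactant end of the path at ωB97M-V/def2-TZVP//B3LYP-D3(BJ)/def2-SVP in the gas phase.

Now I go over the top and look at C9 and C8 again. 98% into the stretch of the path in which the bonds change, the electronic energy at B3LYP-D3(BJ)/def2-SVP in the gas phase stands at 18.5 kcal/mol above the minimum at the reactant end of the path; C9-C8 is 2.55 Å long (bond order 0.10).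

At 98% of that stretch the path is not yet at its end: the energy there lies 20.4 kcal/mol above the minimum at the product end of the path. Last comes a -1.9 kcal/mol reaction energy in electronic energy between the minima at the two ends of the path at B3LYP-D3(BJ)/def2-SVP in the gas phase. This step's reaction energy is better taken from ωB97M-V/def2-TZVP, which on the same geometries gives +3.7 kcal/mol. In electronic energy the path therefore ends above its start, not below.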